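Take `[N-:6]=[N+:2]=[O:1].CC(=O)O[C:8]1=[CH:7]CCC1>>CC(=O)O[C@:8]12CCC[C@H:7]1[O:1][N:2]=[N:6]2`: O1-C7 and N6-C8 have to form, and O1-N2 and C7-C8 each drops to a single bond. No atom leaves, and the product holds every atom of both starting materials. Nitrous oxide is a chain of three atoms, with N6 at one end, N2 in the middle and O1 at the other end. As drawn, N6 carries a formal negative charge, N2 a formal positive charge, and O1 is neutral. The other partner is an enol acetate: a cyclopentene with the acetate oxygen on C8 and a hydrogen on C7. C7 and C8 are the two alkene carbons, and the three methylene groups of the ring link them the long way round and take no part in the bond changes.

Each end of the chain lands on one alkene carbon. That is a cycloaddition. The drawn product tells which way round: O1 sits on C7, the carbon with the hydrogen, and N6 sits on C8, the carbon with the acetate. C8 now has four neighbours: the acetate oxygen, N6, C7 and a ring methylene. C7 keeps its hydrogen and has O1, C8 and a ring methylene as its other neighbours. The new ring runs C7, O1, N2, N6, C8 and back to C7, and it shares C7-C8 with the old carbocycle. The N6-N2 bond is drawn double in nitrous oxide and double in the product. No formal charge remains in the drawn product, and C7 and C8 are both drawn as stereocentres there. The acetate group itself is a bystander. In the calculation the reacting atoms form a ring of five atoms at the saddle point.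

No structure was relaxed in a solvent: each number there rests on single points at the gas-phase geometries and is set against the gas phase; energies are electronic, at B3LYP-D3(BJ)/def2-SVP, the barrier counted from the complex of the two partners; 0.5 kcal/mol or less counts as about the same. The calculation gives this cycloaddition a barrier of 28.3 kcal/mol in the gas phase. In acetonitrile the conductor-like model lowers the barrier by 1.3 kcal/mol and SMD lowers it by 1.9 kcal/mol. In toluene the conductor-like model lowers the barrier by 0.7 kcal/mol and SMD lowers it by 0.7 kcal/mol. In the conductor-like model the barrier comes out 0.6 kcal/mol lower in acetonitrile than in toluene. The charges are IAO charges. The labelled atoms are O1, N2 and N6 of nitrous oxide and C7 and C8 of the ring alkene: at them O1-C7 and N6-C8 form, O1-N2 and C7-C8 each drops to a single bond, and N6-N2 stands double as drawn on both sides. The labelled atoms bear 0.28 e less charge, whatever its sign, at the transition state than at the reactant end of the path. Take 100 steps computed alike whose labelled atoms bear over 0.10 e less charge, signs aside, at the transition state: acetonitrile in the conductor-like model lowers the barrier in 31 of them, leaves it about the same in 37 and raises it in 32; this step is among the 31 with the lower barrier; in SMD acetonitrile lowers this step's barrier.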